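`C=CC[N+:2](=[CH2:5])[O-:8].CS[C:7]#[CH:3]`

Let us draw the ring of atoms in which the bonds change: C5, N2, O8, C3 and C7. At the saddle point these five reacting atoms form a ring. Three of them come from `C=CC[N+:2](=[CH2:5])[O-:8]`, where N2 bears the positive formal charge, an allyl group and the methylene C5, and O8 bears the negative formal charge. The other two come from `CS[C:7]#[CH:3]`, where C7 bears the methylthio group and C3 bears a hydrogen.

We read the changes off the drawing. C5-C7 forms. O8-C3 forms. C5-N2 drops to a single bond. C7-C3 is a triple bond in the alkyne and a double bond in `C=CC[N:2]1[CH2:5][C:7](SC)=[CH:3][O:8]1`. So the methylene carbon joins the carbon that bears sulfur, and the oxygen joins the end of the alkyne that bears hydrogen.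

Now we need an energy, and with it a convention. For this board, what follows is electronic energy at B3LYP-D3(BJ)/def2-SVP in the gas phase wherever nothing else is named, with each barrier counted from the separated molecules. The saddle point and the minima on both sides are optimised at that level, and every other level we write down is a single point on those structures. For the geometry's own level we write a barrier in electronic energy above the separated molecules at B3LYP-D3(BJ)/def2-SVP in the gas phase that comes to 5.6 kcal/mol.

What is open is this. How high is the barrier of this step when other levels are put on these same structures? And by how much, and in which direction, does each differ from the geometry's own level?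

We go through the levels by name. We start with a barrier in electronic energy above the separated molecules at B3LYP/def2-SVP//B3LYP-D3(BJ)/def2-SVP in the gas phase that comes to 13.3 kcal/mol. Beside it we put a barrier in electronic energy above the separated molecules at B3LYP/6-31G(d)//B3LYP-D3(BJ)/def2-SVP in the gas phase that comes to 12.4 kcal/mol. Next on the board stands a barrier in electronic energy above the separated molecules at M06-2X/6-31G(d)//B3LYP-D3(BJ)/def2-SVP in the gas phase that comes to 7.2 kcal/mol. The calculation then gives a barrier in electronic energy above the separated molecules at PBE0-D3(BJ)/def2-SVP//B3LYP-D3(BJ)/def2-SVP in the gas phase that comes to 4.2 kcal/mol. The remaining entry is a barrier in electronic energy above the separated molecules at ωB97X-D/6-311+G(d,p)//B3LYP-D3(BJ)/def2-SVP in the gas phase that comes to 11.4 kcal/mol.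

Now the shifts, in the same order of levels. Set against B3LYP-D3(BJ)/def2-SVP, B3LYP/def2-SVP//B3LYP-D3(BJ)/def2-SVP raises the barrier, counted from the separated molecules, by 7.7 kcal/mol, both in electronic energy in the gas phase. Set against B3LYP-D3(BJ)/def2-SVP, B3LYP/6-31G(d)//B3LYP-D3(BJ)/def2-SVP raises the barrier, counted from the separated molecules, by 6.8 kcal/mol, both in electronic energy in the gas phase. Set against B3LYP-D3(BJ)/def2-SVP, M06-2X/6-31G(d)//B3LYP-D3(BJ)/def2-SVP raises the barrier, counted from the separated molecules, by 1.5 kcal/mol, both in electronic energy in the gas phase. Set against B3LYP-D3(BJ)/def2-SVP, PBE0-D3(BJ)/def2-SVP//B3LYP-D3(BJ)/def2-SVP lowers the barrier, counted from the separated molecules, by 1.4 kcal/mol, both in electronic energy in the gas phase. Set against B3LYP-D3(BJ)/def2-SVP, ωB97X-D/6-311+G(d,p)//B3LYP-D3(BJ)/def2-SVP raises the barrier, counted from the separated molecules, by 5.7 kcal/mol, both in electronic energy in the gas phase.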